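`Br[C:2]#[N+:4][O-:7].CO/[CH:6]=[CH:3]/C=O>>CO[C@H:6]1[C:2](Br)=[N:4][O:7][C@@H:3]1C=O`

`Br[C:2]#[N+:4][O-:7].O=C/[CH:3]=[CH:6]/c1ccco1>>O=C[C@@H:3]1[O:7][N:4]=[C:2](Br)[C@H:6]1c1ccco1`

As drawn, from left to right, either reaction is a 1,3-dipolar cycloaddition of a nitrile oxide to an alkene.

The single change between the two structures is the group on C6: a methoxy group in the methoxy member, and in the 2-furyl member a furan ring joined through the carbon beside its ring oxygen. All else in the two drawings is common to both members. One partner in each reaction is bromonitrile oxide: bromine sits on C2, C2 is triply bonded to N4, and N4, formally positive, is singly bonded to O7, formally negative. The other partner is a trans alkene with the double bond C6-C3; C3 carries an aldehyde group and C6 carries the varied group. In both reactions two bonds form, C2-C6 and O7-C3, and the drawing shows none that breaks. C6-C3 drops to a single bond, and C2-N4, triple in the nitrile oxide, is a double bond in the product. The varied group sits directly on a reacting atom: C6 gains the new bond to C2. Each product is a neutral five-membered ring of C2, N4, O7, C3 and C6, with bromine on C2, the aldehyde group on C3 and the methoxy or 2-furyl group on C6. C3 and C6 are drawn as stereocentres.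

Each structure is the one optimised at B3LYP-D3(BJ)/def2-SVP, whatever the level of its energy; the two barriers have one kind of zero: the separated molecules; the numbers compared are electronic energies in the gas phase; at 1.0 kcal/mol or less a gap counts as too close to call.

The methoxy member comes to a barrier of 8.7 kcal/mol at B3LYP-D3(BJ)/def2-SVP, the 2-furyl member to one of 5.8 kcal/mol; the gap is 2.9 kcal/mol, and the lower barrier is the 2-furyl member's.

At B3LYP-D3(BJ)/def2-TZVP one finds a barrier of 11.9 kcal/mol for the methoxy member and of 9.0 kcal/mol for the 2-furyl member: the 2-furyl member has the lower one, by 2.9 kcal/mol.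

The change from B3LYP-D3(BJ)/def2-SVP to B3LYP-D3(BJ)/def2-TZVP moves the methoxy member's barrier by +3.2 kcal/mol and the 2-furyl member's by +3.2 kcal/mol: taken as the 2-furyl member's barrier less the methoxy member's, the gap is -2.9 kcal/mol before the change and after, no move to the tenth.

With 781 pairs of 884 reactions of this class counted, a barrier's move has a median size of 2.8 kcal/mol, a gap's move one of 0.3 kcal/mol, and eight of ten gaps move by no more than 0.7 kcal/mol; among the 445 pairs with a called gap at B3LYP-D3(BJ)/def2-SVP the order is the same at B3LYP-D3(BJ)/def2-TZVP for 378, the other way round for none and too close to call for 67; this pair is among those counted.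

For a further pair of this class, what the gap is at B3LYP-D3(BJ)/def2-SVP serves as the estimate at B3LYP-D3(BJ)/def2-TZVP, and 0.7 kcal/mol is what eight of ten keep within; a barrier by itself moves by 2.8 kcal/mol in the median, at least twice as far as a gap (0.3 kcal/mol); none of these numbers says how accurate either level is.

This pair's gap moves by 0.0 kcal/mol, within the 0.7 kcal/mol that eight of ten keep; the pair's order holds: the 2-furyl member has the lower barrier at B3LYP-D3(BJ)/def2-SVP and at B3LYP-D3(BJ)/def2-TZVP.

How often such an estimate holds was counted on some computed cases of the class; for further cases it may hold less often.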